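`[H]/N=[CH:7]\[OH:3].C[CH2:4]C`

As drawn, C7 carries the hydroxyl oxygen O3, one hydrogen and a double bond to a nitrogen that bears a hydrogen of its own, while C4 is the central carbon of propane, with two methyl groups and the hydrogen H4 attached. The reaction under discussion is `[H]/N=[CH:7]\[OH:3].C[CH2:4]C>>[H]/N=[CH:7]\[CH:4](C)C.[OH2:3]`. Two bonds form, C4-C7 and H4-O3, and two break, C4-H4 and C7-O3. O3 thus leaves C7 and takes H4, and C4 takes the place of the hydroxyl group on C7, with a ring of four atoms formed by the reacting atoms at the transition state.

The forecaster reasoned that the orbitals of the breaking and forming bonds would overlap poorly in this four-center arrangement. The forecaster argued that the strong, nonpolar carbon-hydrogen bond of the alkane should add to the barrier, since nothing would assist C4. The forecaster expected the light hydrogen H4 to migrate toward O3 ahead of the heavy atoms, so that C4-H4 would loosen before C4-C7 formed. The transition state should look product-like in the hydrogen coordinate, which would place it late overall. The forecaster concluded that such uneven progress would divide the path into two stages.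

What follows is electronic energy at B3LYP-D3(BJ)/def2-SVP in the gas phase wherever nothing else is named, with each barrier counted from the complex of the two partners. Charges are IAO charges and bond orders are Wiberg bond orders in the IAO basis.

The atoms to read are C4, H4, C7 and O3, and 1% into the stretch of the path in which the bonds change, the electronic energy at B3LYP-D3(BJ)/def2-SVP in the gas phase stands at 23.9 kcal/mol above the complex of the two partners; C4-C7 is 2.54 Å long (bond order 0.02), H4-O3 is 1.74 Å long (0.03), C4-H4 is 1.08 Å long (0.87), C7-O3 is 1.42 Å long (0.99).

Where does the transition state lie? The transition state comes at 49% of the stretch of the path in which the bonds change. On the position of this saddle point, the blind forecast that the transition state would be late does not hold: the four forming and breaking bonds have made 50% of their change in bond order at the transition state, on average: by that measure (under 40% early, over 60% late) it is central; where it lies on the way, in per cent of the stretch, is another measure.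

How high does it stand? The climb comes out as a barrier of 88.8 kcal/mol in electronic energy above the complex of the two partners at ωB97M-V/def2-TZVP//B3LYP-D3(BJ)/def2-SVP in the gas phase. On the path itself, the calculation finds a barrier of 86.9 kcal/mol in electronic energy above the complex of the two partners at B3LYP-D3(BJ)/def2-SVP in the gas phase. The blind forecast of 72.0 kcal/mol for the barrier in electronic energy above the complex of the two partners at B3LYP-D3(BJ)/def2-SVP in the gas phase came out 14.9 kcal/mol too low.

Do the bonds change together or one after the other? Along the path C7-O3 and H4-O3 change together. Concerning the sequence at C4, the blind forecast that C4-H4 would change before C4-C7 along the path has the numbers leaning for it: the bond orders on the far side of the saddle point put C4-H4 ahead, though it does not lead by enough on every measure for a firm call. As for the shape of the path, the forecast that the path would run in two stages does not hold: the path runs in one stage.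

On the far side of the saddle point, attention goes to H4 and O3: 74% into the stretch of the path in which the bonds change, the electronic energy at B3LYP-D3(BJ)/def2-SVP in the gas phase stands at 56.9 kcal/mol above the complex of the two partners; C4-C7 is 1.91 Å long (bond order 0.78), H4-O3 is 0.98 Å long (0.80), C4-H4 is 1.88 Å long (0.04), C7-O3 is 1.96 Å long (0.20).

The point at 74% of that stretch is not the path's end: its energy stands 53.8 kcal/mol above the minimum at the product end of the path. The calculation gives a 3.1 kcal/mol reaction energy in electronic energy between the minima at the two ends of the path at B3LYP-D3(BJ)/def2-SVP in the gas phase.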